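Which bonds have to be made and broken in `c1ccc(-[c:2]2[n:7][n:9][n:3](-c3ccco3)[n:4]2)cc1>>c1ccc([C:2]#[N+:4][N-:3]c2ccco2)cc1.[N:7]#[N:9]`?

As drawn, from left to right, this step is a loss of dinitrogen from a 2,5-disubstituted tetrazole to a nitrile imine.

Two bonds have to break, C2-N7 and N3-N9, and no new link between two separate atoms is drawn on the right-hand side. Two further bonds, C2-N4 and N7-N9, stay between the same atoms and change only in order. To place all four, walk round the reactant. It is a five-membered ring of one carbon and four nitrogens, and going round it you meet C2, N7, N9, N3 and N4, then C2 again. Every one of these ring atoms carries a bond that changes. Two of them carry a substituent: C2 bears a phenyl group, and N3 bears a furan ring, attached through the furan carbon next to the furan oxygen. N7, N9 and N4 bear nothing beyond their neighbours in the ring.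

Now look at where the two breaking bonds lie. C2-N7 and N3-N9 stand on either side of the pair N7 and N9, so cutting them takes that pair out of the ring as one unit. That unit is the dinitrogen on the right, with N7-N9 drawn as a triple bond. The remaining atoms C2, N4 and N3 form an open chain, and the ring is gone. In this chain C2-N4 is drawn as a triple bond, with the phenyl group still on C2. N4 carries a formal positive charge, and N3 carries a formal negative charge and still bears the furan ring.

Both barriers count from the reactant at its lowest located minimum, at B3LYP-D3(BJ)/def2-SVP, with geometries and harmonic frequencies of that level, as an ideal gas at 298.15 K and 1 atm; in this class one molecule passes through the saddle point. From electronic to Gibbs free energy a barrier adds three changes: zero-point energy, thermal enthalpy, and entropy times minus the temperature. This reaction's barrier: 33.0 kcal/mol in electronic energy, 28.6 kcal/mol in free energy; the correction is -4.4 kcal/mol. The entropy term alone comes to -1.5 kcal/mol: a single molecule keeps its translation and nearly all its rotation on the way to the saddle point. In the 197 reactions counted for this class the median correction is -4.7 kcal/mol, four in five from -5.0 kcal/mol to -4.1 kcal/mol; here it lies inside that range. What to try on a further reaction of the class: take off 4.7 kcal/mol, allow a margin of 0.6 kcal/mol; at least four cases in five stayed inside that. For this reaction the median correction gives 28.3 kcal/mol, the computed barrier 28.6 kcal/mol: a gap of 0.3 kcal/mol, inside the margin.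

How often such an estimate holds was counted on some computed cases of the class; for further cases it may hold less often.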